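Beside the metal sit the groups that carry this step: `[RhH:5]<-1(<-[C-:3]#[O+])(<-[P](C(C)C)(C(C)C)C(C)C)(<-[C-]#[O+])<-[CH:2](=[CH2:4]1)Cc1cc(c(OC(=O)C2CCNCC2)cc1)OC>>[Rh:5]([C@H:2](Cc1cc(OC)c(cc1)OC(=O)C1CCNCC1)[CH3:4])(<-[P](C(C)C)(C(C)C)C(C)C)(<-[C-]#[O+])<-[C-:3]#[O+]`. The ligands on Rh5 at the start include triisopropylphosphine and two carbon monoxide ligands. Alongside them, Rh5 holds the hydrogen H5 and, side-on through C2 and C4, a terminal alkene. From C2 a methylene leads to an aromatic ring that bears a methoxy group and, on the neighbouring ring carbon, an ester of a piperidine; these groups stand identical in start and end. In kind, the step is an insertion of an alkene into a rhodium-hydrogen bond that gives the branched alkyl. In the drawing C4-H5 forms while Rh5-H5 and Rh5-C4 break. Behind both energies and geometries stands OrbMol v2, a neural network potential.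

The drawing leaves the approach open: does the alkene already sit ready for the transfer, or must it turn first? The alkene starts turned across the bond from Rh5 to H5 and must line up on the way. How far has the hydrogen travelled when the path crests? At the outset Rh5-H5 is 1.55 Å, at the top 1.62 Å, and C4-H5 moves from 1.56 Å at the top to 1.09 Å at the finish. What becomes of the alkene link as it takes up the hydrogen? C2-C4 is 1.39 Å at the outset, 1.43 Å at the top and 1.53 Å at the finish. How firmly does the metal still grip both alkene carbons? Rh5-C4 is 2.25 Å at the top, and Rh5-C2 comes to 2.14 Å at the top. What shape does the moving hydrogen trace between the metal and the alkene? At the top the angle Rh5-H5-C4 comes to 90°, and the angle C2-Rh5-H5 measures 75° at the top. OrbMol v2 approximates ωB97M-V/def2-TZVPD; a small network trained at this level on similar steps corrected its electronic energies. Does the carbonyl at C3 respond to the transfer? Rh5-C3 moves from 1.91 Å at the outset to 1.95 Å at the top and to 1.88 Å at the finish. Barriers count from the starting form, as gas-phase electronic energy.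

The step crosses a saddle point 15.8 kcal/mol above the start. The path was followed from one initial conformer. The end lies 2.7 kcal/mol below the start. The profile also gives 18.5 kcal/mol for the reverse step. The electronic energies include no zero-point energy, while a hydrogen moves in this step. Forms with the ligands rearranged were not computed. The earlier and later steps of the cycle were not computed.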